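What has to happen to the bonds in `C[C:7]1=[CH:2][CH2:4][C:6](c2ncco2)=[CH:1][CH2:5]1>>C[c:7]1[cH:2][cH:4][c:6](-c2ncco2)[cH:1][cH:5]1.[H][H]`, and how high is the barrier of this step?

The bond to be made is H4-H5, and the bonds to be broken are H4-C4 and C5-H5. The step drawn here, read from left to right, is a loss of dihydrogen from a cyclohexa-1,4-diene to an arene. The reactant is a six-membered carbon ring that runs C7, C2, C4, C6, C1, C5 and back to C7, with its double bonds at C2-C7 and C1-C6. C4 and C5 are its two methylene carbons, with two ring atoms between them on either side. C4 carries H4 and a second hydrogen, and its neighbour C6 carries an oxazole ring, attached through the oxazole carbon that lies between nitrogen and oxygen. C5 carries H5 and a second hydrogen, and its neighbour C7 carries a methyl group. What is new in the product is the arene ring: C4-C2, C4-C6, C7-C5 and C5-C1 gain double-bond character, C2-C7 and C1-C6 become arene ring bonds, and C4 and C5 each bear one hydrogen.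

Counted from the reactant at its lowest located minimum: electronic energies, gas phase, geometries from B3LYP-D3(BJ)/def2-SVP throughout. This step's barrier reads 47.2 kcal/mol at B3LYP-D3(BJ)/def2-SVP and 47.6 kcal/mol at B3LYP-D3(BJ)/def2-TZVP, a move by +0.4 kcal/mol. The 100 steps of its class computed alike show +0.4 kcal/mol in the median for that change, eight of ten between +0.2 kcal/mol and +0.6 kcal/mol: this step lies inside that span. Take the barrier at B3LYP-D3(BJ)/def2-SVP of a next step computed alike and add the median of its class; the barrier at B3LYP-D3(BJ)/def2-TZVP should lie within 0.2 kcal/mol of that: it held in eight of ten or more of these steps. With nothing added this step's barriers at B3LYP-D3(BJ)/def2-SVP and at B3LYP-D3(BJ)/def2-TZVP lie 0.4 kcal/mol apart; the class's median added gives a sum of 47.6 kcal/mol, 0.0 kcal/mol away: within the allowance. This step is one of the 100 steps counted.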